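How high is the barrier in `C/[N:2]=[C:6](\c1ccc(-c2ccc(Br)cc2)cc1)[N:9]=[N+:4]=[N-:1]>>C[n:2]1[c:6](-c2ccc(-c3ccc(Br)cc3)cc2)[n:9][n:4][n:1]1`, and what does its transition state look like?

The forecaster pictured N2 turning its lone pair on N1, the end nitrogen of the azide chain. Let us read the drawing slowly, atom by atom. On the left, N2 carries the methyl group and is double-bonded to C6. C6 also bears the biaryl group, whose far ring carries the bromine, and it is joined to N9, the start of the chain N9, N4, N1. On the right, the same atoms have come round into a ring. The product holds a five-membered ring of one carbon and four nitrogens. Only one new bond is drawn: N2-N1 forms and closes that ring. No bond is drawn as broken, and the methyl group and the biaryl group stand unchanged on both sides.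

The step drawn here, read from left to right, is an azide-tetrazole ring closure.

With that drawing in view, the forecaster reasoned that the methyl group on N2 should help the attacking nitrogen slightly. It thought the biaryl group would hold the imine and the azide coplanar and spread the developing charge. It reasoned that these groups should keep the barrier low. The forecaster expected the ring closure to release energy, so the transition state should not come late. It argued that the new bond would have to be well developed for the cyclic delocalization to help, so the transition state should sit near the middle of the path. It expected N2-N1 at that point to lie between a nonbonded contact and the final ring bond. The forecaster also guessed a single figure for the barrier and a single distance for that bond.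

Now to the calculation, one question at a time. What follows is electronic energy at ωB97X-D/def2-TZVP on geometries from B3LYP-D3(BJ)/def2-SVP in the gas phase wherever nothing else is named, with each barrier counted from the reactant at its lowest located minimum. Between the two structures lies a saddle point with a single imaginary frequency of 283i cm-1. Begin with the height you asked about: the climb to that saddle point comes out as a barrier of 15.1 kcal/mol in electronic energy above the reactant at its lowest located minimum at ωB97X-D/def2-TZVP//B3LYP-D3(BJ)/def2-SVP in the gas phase. The blind forecast of 17.0 kcal/mol for the barrier in electronic energy above the reactant at its lowest located minimum at ωB97X-D/def2-TZVP//B3LYP-D3(BJ)/def2-SVP in the gas phase was 1.9 kcal/mol too high, which counts as a hit. For the whole step, the calculation has a reaction energy of -22.0 kcal/mol in electronic energy between the separate, relaxed molecules of the two sides at ωB97X-D/def2-TZVP//B3LYP-D3(BJ)/def2-SVP in the gas phase.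

Then take the new bond itself, the one that closes the ring. The finished ring has N2-N1 measuring 1.35 Å at the product end of the path. The optimised saddle point has N2-N1 measuring 2.20 Å at the transition state. The forecast of 2.00 Å for N2-N1 was 0.20 Å too short.

Now the other part of your question: what does the transition state look like? By bond order is meant the Wiberg bond order in the IAO basis, by charge the IAO charge, at B3LYP-D3(BJ)/def2-SVP. Take the two nitrogens that join: the calculation has N2 with a charge of -0.32 e at the reactant end of the path and N2 with a charge of -0.25 e at the transition state. The azide end shows N1 with a charge of -0.13 e at the reactant end of the path and N1 with a charge of -0.08 e at the transition state. For the bonds, the computed structure has a bond order of 0.32 for N2-N1, a bond order of 1.73 for N2-C6 and a bond order of 2.21 for N4-N1. Beside these stands a bond order of 1.08 for C6-N9. N2-N1 stands at 23% of its change in bond order. Along the path the bonds change in one stage. The blind forecast that the transition state would be central does not hold: this is an early transition state.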